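`c1cn[n:3][c:5]([N:1]=[N+:8]=[N-:2])c1>>c1cn[n:3]2[n:2][n:8][n:1][c:5]2c1`

`Fc1cc[c:5]([N:1]=[N+:8]=[N-:2])[n:3]n1>>Fc1cc[c:5]2[n:1][n:8][n:2][n:3]2n1`

The two reactions shown share their class: either one, taken from left to right as drawn, is an azide-tetrazole ring closure.

The two reactions differ at a single ring position: the carbon that bears hydrogen in the hydrogen member bears fluorine in the fluoro member. On the left-hand side of each reaction stands a six-membered ring of four carbons and two adjacent nitrogens, N3 and an unlabelled nitrogen. C5, the ring carbon bonded to N3, carries an azide group, an open chain of three nitrogens: N1 is attached to C5, N8 stands in the middle with a formal positive charge, and N2 stands at the end with a formal negative charge. On the right-hand side stands a fused bicycle, in which a five-membered ring of four nitrogens and one carbon shares an edge with the six-membered ring. The atoms of that new ring run N3, N2, N8, N1, C5. For both members, the right-hand side has one bond that the left-hand side lacks, N3-N2; the formal charges on N8 and N2 are gone, and the drawing shows no bond lost. The fluorine stands on none of these atoms and next to none of them. Its carbon is bonded to the unlabelled ring nitrogen, the neighbour of N3, which places the fluorine three bonds from N3 and four from C5, on the left-hand side and the right-hand side alike.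

Gas phase and electronic energy are common to the four reaction energies; lower means further towards the negative; at 1.0 kcal/mol or less apart, two reaction energies are too close to call; at neither level is a structure relaxed again: reactants and products stand as optimised at B3LYP-D3(BJ)/def2-SVP; either member's reaction energy is a difference between the reactant and the product, each at its lowest located minimum: right-hand side less left-hand side.

The hydrogen member has a reaction energy of -5.4 kcal/mol at B3LYP-D3(BJ)/def2-SVP, the fluoro member one of -4.1 kcal/mol: a difference of 1.3 kcal/mol, and the hydrogen member lies lower.

At B3LYP-D3(BJ)/def2-TZVP the hydrogen member shows a reaction energy of -4.4 kcal/mol, the fluoro member one of -3.0 kcal/mol; the difference comes to 1.4 kcal/mol, and the lower value belongs to the hydrogen member.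

The difference, the fluoro member's reaction energy less the hydrogen member's, is what a formal exchange would cost or give: the fluoro member's reaction forwards together with the hydrogen member's backwards.

The step from B3LYP-D3(BJ)/def2-SVP to B3LYP-D3(BJ)/def2-TZVP changes the reaction energy of the hydrogen member by +1.0 kcal/mol and that of the fluoro member by +1.1 kcal/mol; the difference between the two changes by 0.1 kcal/mol, from +1.3 kcal/mol to +1.4 kcal/mol.

In this class, where 447 pairs of 391 reactions are counted, by size, reaction energies shift by 0.1 kcal/mol in the median and differences change by 0.1 kcal/mol; eight in ten differences change by no more than 0.3 kcal/mol; ranking is possible at B3LYP-D3(BJ)/def2-SVP for 162 pairs: at B3LYP-D3(BJ)/def2-TZVP the ranking comes out the same in 153, opposite in none, too close to call in 9; the pairs counted for the class include this pair.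

Looking ahead to the next pair of this class, estimate the difference at B3LYP-D3(BJ)/def2-TZVP by the one at B3LYP-D3(BJ)/def2-SVP; eight times out of ten the two lie within 0.3 kcal/mol; the ranking is kept in 153 of 162 ranked pairs; single reaction energies are shifted no more than differences in this class: 0.1 kcal/mol against 0.1 kcal/mol in the median; whether either level is right in itself, these counts do not say.

This pair's own difference changes by 0.1 kcal/mol between the two settings, within the rule's 0.3 kcal/mol; at B3LYP-D3(BJ)/def2-SVP as at B3LYP-D3(BJ)/def2-TZVP, the lower reaction energy belongs to the hydrogen member.

How often such an estimate holds was counted on some computed cases of the class; for further cases it may hold less often.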